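What sits on the atoms that react? In the azimine `CC(=O)[N-:1]/[N+:3](C)=[N:2]/C` three nitrogens form an open chain, running N1, N3, N2. N1 bears an acetyl group, whose carbonyl carbon is bonded directly to it, and the formal negative charge. N3, the middle atom of the chain, bears a methyl group and the formal positive charge. N2 bears a methyl group as well, and the bond N2-N3 is drawn double.

And on the other partner? In the alkyne `COC(=O)C[C:7]#[CH:8]` the triple bond C7-C8 stands at the end of the carbon chain. C8 bears one hydrogen. C7 bears a methylene group, and this methylene group carries the methyl ester group, so the ester carbonyl carbon stands one atom away from C7.

What joins the two molecules? The reaction as drawn is `CC(=O)[N-:1]/[N+:3](C)=[N:2]/C.COC(=O)C[C:7]#[CH:8]>>COC(=O)C[C:7]1=[CH:8][N:1](C(C)=O)[N:3](C)[N:2]1C`.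

As drawn, from left to right, this step is a 1,3-dipolar cycloaddition of an azimine to an alkyne.

Which bonds change? Two bonds form, each from an end of the nitrogen chain to a carbon of the alkyne. N2-C7 forms, a new bond between the methyl-bearing end nitrogen and the carbon with the methylene group. N1-C8 forms, a new bond between the acetyl-bearing nitrogen and the carbon with the hydrogen. N2-N3 drops to a single bond. C7-C8 drops to a double bond.

What is new in the product? The molecule `COC(=O)CC1=CN(C(C)=O)N(C)N1C` holds a five-membered ring of three nitrogens and two carbons, closed by the two new bonds. All three nitrogens are neutral as drawn, each with three single bonds, and the formal charges of the azimine are gone.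

Both barriers count from the separated molecules, at B3LYP-D3(BJ)/def2-SVP in the gas phase, with geometries and harmonic frequencies of that level; in this class two molecules meet at the saddle point.

The energy that vibrations keep at absolute zero, the zero-point energy, differs between starting point and saddle point: that difference is added.

The barrier goes from 4.9 kcal/mol in electronic energy to 6.6 kcal/mol with zero-point energy: by +1.7 kcal/mol.

338 reactions counted for the class: a median correction of +1.0 kcal/mol, four in five between +0.7 kcal/mol and +1.3 kcal/mol.

A margin of 0.3 kcal/mol around the electronic barrier plus 1.0 kcal/mol took in at least four in five of these reactions: keep it for a further reaction.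

For this reaction the sum is 5.9 kcal/mol, the computed barrier 6.6 kcal/mol: a gap of 0.7 kcal/mol, outside the margin. This step's electronic barrier is better taken from ωB97M-V/def2-TZVP, which on the same geometries gives 12.4 kcal/mol.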